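Start with what sits on the reacting atoms in `F[B-:1](F)([CH2:5][CH:8]=[CH2:3])[N+:7](Cc1ccncc1)=[CH2:9]>>F[B:1](F)[N:7](Cc1ccncc1)[CH2:9][CH2:3][CH:8]=[CH2:5]`. B1 carries two fluorines, the allyl group through C5, and N7; the formal charges are minus on B1 and plus on N7. N7 also carries a pyridylmethyl group and, by a double bond, the methylene C9. The allyl group runs from C5 through C8 to its methylene end, C3. On the right of the arrow, C3-C9 is a new bond and C5-B1 is lost; C8-C5 rises to a double bond, while C3-C8 and N7-C9 each drop to a single bond.

As drawn, from left to right, this step is a transfer of the allyl group from boron to the imine carbon within the adduct of an allylborane with an imine, over a ring of six, giving an aminoborane.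

How high is the saddle point of this step? In which kind of energy, and counted from where? A sceptic asks for the yardstick ahead of any number: what follows is electronic energy at ωB97M-V/def2-TZVP on geometries from B3LYP-D3(BJ)/def2-SVP in the gas phase, with each barrier counted from the reactant at its lowest located minimum, wherever nothing else is named. Measured so, the step has a 15.9 kcal/mol barrier in electronic energy above the reactant at its lowest located minimum at ωB97M-V/def2-TZVP//B3LYP-D3(BJ)/def2-SVP in the gas phase.

What does zero-point energy do to that figure? The calculation returns a 15.9 kcal/mol barrier in electronic energy with zero-point energy above the reactant at its lowest located minimum at ωB97M-V/def2-TZVP//B3LYP-D3(BJ)/def2-SVP in the gas phase. The barrier, counted from the reactant at its lowest located minimum, moves by 0.0 kcal/mol when electronic energy with zero-point energy takes the place of electronic energy at B3LYP-D3(BJ)/def2-SVP in the gas phase: the two values count as about the same.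

Enthalpy is the next kind to check. For this step it comes to a 15.2 kcal/mol barrier in enthalpy above the reactant at its lowest located minimum at ωB97M-V/def2-TZVP//B3LYP-D3(BJ)/def2-SVP in the gas phase. The barrier, counted from the reactant at its lowest located minimum, moves by 0.7 kcal/mol when enthalpy takes the place of electronic energy at B3LYP-D3(BJ)/def2-SVP in the gas phase: the two values count as about the same.

The free energy of activation is the difference in Gibbs free energy between the transition state and the reactant, the quantity that enters the rate constant of a step. In the harmonic treatment the step stands at a 17.0 kcal/mol barrier in free energy (harmonic, 1 atm) above the reactant at its lowest located minimum at ωB97M-V/def2-TZVP//B3LYP-D3(BJ)/def2-SVP in the gas phase. The barrier, counted from the reactant at its lowest located minimum, rises by 1.1 kcal/mol when free energy (harmonic, 1 atm) takes the place of electronic energy at B3LYP-D3(BJ)/def2-SVP in the gas phase.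

Does the treatment of the low modes change the answer? Handled after Grimme, they give a 16.8 kcal/mol barrier in free energy (low modes after Grimme, 1 atm) above the reactant at its lowest located minimum at ωB97M-V/def2-TZVP//B3LYP-D3(BJ)/def2-SVP in the gas phase. The barrier, counted from the reactant at its lowest located minimum, moves by 0.9 kcal/mol when free energy (low modes after Grimme, 1 atm) takes the place of electronic energy at B3LYP-D3(BJ)/def2-SVP in the gas phase: the two values count as about the same.

The standard state remains to be tested. Under the other one, the harmonic count stands at a 17.0 kcal/mol barrier in free energy (harmonic, 1 M) above the reactant at its lowest located minimum at ωB97M-V/def2-TZVP//B3LYP-D3(BJ)/def2-SVP in the gas phase, and the count after Grimme at a 16.8 kcal/mol barrier in free energy (low modes after Grimme, 1 M) above the reactant at its lowest located minimum at ωB97M-V/def2-TZVP//B3LYP-D3(BJ)/def2-SVP in the gas phase.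

One question is still open: where does the count begin? Everything so far starts from the reactant at its lowest located minimum. The path itself begins at a minimum of its own, and from there the step has a 13.6 kcal/mol barrier in electronic energy above the minimum at the reactant end of the path at ωB97M-V/def2-TZVP//B3LYP-D3(BJ)/def2-SVP in the gas phase.

Where does the step lead?

The step has a -27.3 kcal/mol reaction energy in electronic energy between the minima at the two ends of the path at ωB97M-V/def2-TZVP//B3LYP-D3(BJ)/def2-SVP in the gas phase.

The step also has a -27.0 kcal/mol reaction energy in electronic energy between the minima at the two ends of the path at B3LYP-D3(BJ)/def2-SVP in the gas phase. The transition state computed for this step is a boat.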